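`CC(C)[C:1]1=[CH:5][C:8](=O)[C@@H:9]1[Si](C)(C)C`

C8-C9 breaks, C8-C5 rises to a double bond, C1-C9 rises to a double bond and C5-C1 drops to a single bond: that is the whole change in `CC(C)[C:1]1=[CH:5][C:8](=O)[C@@H:9]1[Si](C)(C)C>>CC(C)/[C:1]([CH:5]=[C:8]=O)=[CH:9]/[Si](C)(C)C`. Of these four bonds, one is lost and none is new as drawn; the other three change their order. The reactant, `CC(C)[C:1]1=[CH:5][C:8](=O)[C@@H:9]1[Si](C)(C)C`, is a neutral four-membered carbocycle. All four ring atoms are carbon; one of them carries a ketone oxygen, and the ring also contains one carbon-carbon double bond. Around the ring the atoms run C1, C5, C8, C9 and back to C1. C1 bears an isopropyl group and no hydrogen. C5 bears one hydrogen. C8 is the carbonyl carbon, flanked by C5 and C9. C9 bears one hydrogen and a trimethylsilyl group, and it is the one stereocentre of the reactant, drawn with a defined configuration. The isopropyl group and the trimethylsilyl group thus stand on neighbouring ring atoms, and both of these atoms take part in the change. The product, `CC(C)/[C:1]([CH:5]=[C:8]=O)=[CH:9]/[Si](C)(C)C`, has no ring and holds the same atoms as the reactant. Its carbon chain runs C9, C1, C5, C8 and ends in the oxygen. C8 carries just C5 and that oxygen, doubly bonded to each, in a cumulated unit. C5 keeps its hydrogen, and C1 keeps the isopropyl group. C9 keeps its hydrogen and the trimethylsilyl group and has become an alkene carbon, so the stereocentre of the reactant is gone. The alkene between C1 and C9 is itself stereogenic: as drawn, the isopropyl group and the trimethylsilyl group lie trans across it, which places the trimethylsilyl group cis to the arm that starts at C5. As drawn, this reaction is an electrocyclic ring opening of a cyclobutenone to a vinylketene; a card of that class is counted over 35 such reactions that we have computed ourselves, each with a path that joins its two ends; all of them are computed here along the path that forms the new stereogenic double bond in the (Z) form, start from a cyclobutenone with a group at position 4, and have an alkyl group as their varied group; the same holds of this reaction, which is not one of them. A barrier counts from the minimum at the reactant end of the path; all energies are electronic, at ωB97M-V/def2-TZVP//B3LYP-D3(BJ)/def2-SVP in the gas phase. From 25.5 kcal/mol to 37.3 kcal/mol run the middle eight tenths of the card's barriers; their median, 31.8 kcal/mol, is what the card estimates for this reaction. How far such an estimate carries, the members show: left out in turn and given the median of the others, they are missed by 3.9 kcal/mol on the mean; for 34% of them the estimate lies within two kcal/mol. This reaction's calculated barrier is 23.3 kcal/mol. Against the card's middle eight tenths this barrier lies under the span's lower end. The estimate came out 8.5 kcal/mol too high, a miss larger than the card's mean error of 3.9 kcal/mol. At the saddle point, C8-C9: between 2.10 Å and 2.17 Å in eight of ten of the card's reactions, 2.12 Å in their median, which is the estimate, 2.17 Å in the calculation, 0.05 Å apart. Judged by how far the bond changes have come, the transition state is late.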